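`C[C:2](N/[C:8](C)=[CH:6]/O)=[O:9]`

Which bonds have to be made and broken among C2, C8, C6 and O9 in `C[C:2](N/[C:8](C)=[CH:6]/O)=[O:9]>>C[C@:2]12N[C@@:8]1(C)[C@H:6](O)[O:9]2`? A carbon-carbon bond forms, a carbon-oxygen bond forms, a carbon-carbon double bond becomes a single bond and a carbon-oxygen double bond becomes a single bond: this step and the other members of its class, steps that start from one molecule, taken from a public data set and computed anew, share this pattern of bonds. The class takes in which changing bonds share an atom and leaves out all else in a structure; in size the members go up to 9 non-hydrogen atoms.

What is the reactant? It is one open-chain molecule, an amide whose nitrogen carries one hydrogen and an enol group. C2 is the carbonyl carbon of the amide: it bears a methyl group and the nitrogen, and O9 is double-bonded to it. C8, the other neighbour of the nitrogen, bears a methyl group and is double-bonded to C6. C6 bears one hydrogen and a hydroxyl group.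

Between which atoms do the changes fall? C2-C8 forms and C6-O9 forms. C8-C6 drops to a single bond, and C2-O9 drops to a single bond.

What is new in the product? It has two rings: a three-membered ring of C2, the nitrogen and C8, and a four-membered ring of C2, C8, C6 and O9, with the two carbons C2 and C8 common to both. C2 and C8 each now bear four single bonds, and O9 is a ring oxygen between C2 and C6. C6 bears O9 beside its hydrogen and hydroxyl group.

Gas phase, electronic energies, barriers from the minimum at the reactant end of the path; the geometries come from B3LYP-D3(BJ)/def2-SVP.

-2.3 kcal/mol: by so much this step's barrier moves from M06-2X/def2-TZVP, 77.3 kcal/mol, to ωB97M-V/def2-TZVP, 75.0 kcal/mol. In its class, 118 steps computed alike, the same change comes to -1.8 kcal/mol in the median and to between -2.7 kcal/mol and -0.7 kcal/mol in eight of ten: this step lies inside that span. For a next step computed alike expect the barrier at ωB97M-V/def2-TZVP within 1.1 kcal/mol of its barrier at M06-2X/def2-TZVP plus the class's median: the sum lay that near in eight of ten or more of the steps counted. Taken as it is, this step's barrier at M06-2X/def2-TZVP misses the one at ωB97M-V/def2-TZVP by 2.3 kcal/mol; with the median added it reads 75.5 kcal/mol and misses by 0.5 kcal/mol: within the allowance. This step belongs to the 118 steps counted.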